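Here is the molecule as drawn: `CCn1nccc1Oc1cc([CH2:7][C@@H:2]2[CH2:4][CH2:6][O:1][C@@H:3]([CH2:5]OC)[CH2:8]2)cnc1NC(=O)NC`

Start at the ethyl group on the pyrazole nitrogen. The pyrazole carbon next to that nitrogen carries an ether oxygen, and the oxygen leads to a pyridine. The pyridine holds a methyl urea on the carbon beside its ring nitrogen, and further round it bears the methylene C7. From C7 we step onto C2 of a saturated ring that contains the oxygen O1. The moving part is that ring, C4-C6-O1-C3-C8-C2, with C3 carrying the methoxymethyl arm through its methylene C5, and with C8 sitting between the two arm-bearing carbons. What happens here is a tetrahydropyran ring leaving its chair. Both arms ride along on the ring during the step. Structures and energies were produced by a neural network potential named OrbMol v2. C5 on C3 is axial and C7 on C2 is equatorial in the starting chair. The ring sets out as a chair and ends as a twist-boat.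

The forecaster began from the parent tetrahydropyran and decided that the stiffer torsion from the short carbon-oxygen bonds and the missing eclipsing at oxygen roughly cancelled. The forecaster then argued that the start was not a relaxed chair, as the axial methoxymethyl arm pressed on the axial hydrogens at C2 and C6, with the short bonds around oxygen tightening the contact at C6. A twist-boat, the forecaster reasoned, could place both arms in pseudo-equatorial positions and release most of that pressure, which brought the end nearer the start than in the parent ring. The crest was thought to gain part of the same relief and to come down somewhat from the parent value. The arylmethyl arm was judged too remote to matter, and it was left to follow along. The ether oxygen of the methoxymethyl arm was suspected of losing a small favourable contact, which offset a little of the gain. On that reasoning the forecaster settled on a barrier just under the parent figure.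

Now the calculation. Gas-phase electronic energy is meant, counted from the first minimum. The path climbs to a saddle point 7.2 kcal/mol above the start. The path began from a single initial conformer. On the barrier the forecaster gave 9.5 kcal/mol, which is 2.3 kcal/mol too high. Counted from the start, the final form is 2.6 kcal/mol higher. The forecast of 4.0 kcal/mol for the end minus the start proved 1.4 kcal/mol too high. The twist-boat then sits behind a barrier of 4.6 kcal/mol for the way back. The total pucker of the ring goes from 0.55 Å in the chair to 0.58 Å at the top of the barrier and to 0.77 Å in the twist-boat. The potential approximates ωB97M-V with def2-TZVPD. For your next sketch of this ring, keep one line beside the numbers. A chair with an axial group need not be the lower of the ring's two chairs. The other chair lies beyond this step and was not computed.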